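The trifluoromethyl member is `O=[S@:5]1[CH2:1][CH:8]=[CH:9][C@H:7](C(F)(F)F)[O:4]1>>O=[S:5]=[O:4].FC(F)(F)/[CH:7]=[CH:9]/[CH:8]=[CH2:1]`, and the 3-nitrophenyl member is `O=[N+]([O-])c1cccc([C@H:7]2[CH:9]=[CH:8][CH2:1][S@:5](=O)[O:4]2)c1>>O=[N+]([O-])c1cccc(/[CH:7]=[CH:9]/[CH:8]=[CH2:1])c1.O=[S:5]=[O:4]`. The two reactions shown share their class: either one, taken from left to right as drawn, is a retro-hetero-Diels-Alder loss of sulfur dioxide from a sultine to a diene.

In both reactions the left-hand side is one molecule, a sultine whose six-membered ring runs S5, C1, C8, C9, C7, O4 and back to S5; the sulfur carries one further oxygen outside the ring, and the ring holds a double bond between C8 and C9. The right-hand side of each reaction is two molecules: sulfur dioxide, made up of S5, O4 and the outer oxygen, and an open-chain diene with the carbon sequence C1, C8, C9, C7. The bonds C1-S5 and C7-O4 break in both members, and the ring is gone. C1-C8 rises to a double bond, C9-C7 rises to a double bond, and C8-C9 drops to a single bond. O4-S5 rises to a double bond. C1 becomes the methylene end of the diene.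

The one group that is changed stands on C7: the trifluoromethyl member has a trifluoromethyl group there, the 3-nitrophenyl member a 3-nitrophenyl group. On the left-hand side that group is bonded to C7, an atom whose bonds change and the ring carbon joined to O4. On the right-hand side it is still bonded to C7, now the diene carbon at the end opposite C1. In the 3-nitrophenyl member the nitro group sits further off, on the phenyl ring, at the carbon meta to the one bonded to C7.

Lower means more negative or less positive, and a lower member is named only where the two differ by more than 1.0 kcal/mol; only the level changes; the reaction energies stay electronic and in the gas phase; for both members the reaction energy is taken between the separate, relaxed molecules of the two sides, right-hand side less left-hand side; the structures of reactants and products were optimised once, at B3LYP-D3(BJ)/def2-SVP, and both levels use them. At B3LYP-D3(BJ)/def2-SVP the reaction energy of the trifluoromethyl member is 12.7 kcal/mol and that of the 3-nitrophenyl member 9.3 kcal/mol; the difference comes to 3.4 kcal/mol, and the lower value belongs to the 3-nitrophenyl member. The reaction energies at ωB97M-V/def2-TZVP are 7.3 kcal/mol (the trifluoromethyl member) and 6.1 kcal/mol (the 3-nitrophenyl member): the 3-nitrophenyl member is lower in reaction energy by 1.2 kcal/mol. Run the 3-nitrophenyl member's reaction forwards and the trifluoromethyl member's backwards, on paper: the energy of that exchange is the 3-nitrophenyl member's reaction energy less the trifluoromethyl member's. Putting ωB97M-V/def2-TZVP in place of B3LYP-D3(BJ)/def2-SVP shifts the trifluoromethyl member's reaction energy by -5.4 kcal/mol and the 3-nitrophenyl member's by -3.2 kcal/mol; the difference between the two changes by 2.2 kcal/mol, from -3.4 kcal/mol to -1.2 kcal/mol. The count for this class covers 240 pairs built from 221 reactions: this change of level shifts a reaction energy by 5.6 kcal/mol and the difference within a pair by 0.4 kcal/mol, median sizes; in eight pairs out of ten the difference changes by at most 1.4 kcal/mol; a lower member can be named at B3LYP-D3(BJ)/def2-SVP in 132 pairs: at ωB97M-V/def2-TZVP the same member is lower in 105, the other in none, and the call is too close in 27; this pair was itself counted. Looking ahead to the next pair of this class, no correction is applied: the difference at B3LYP-D3(BJ)/def2-SVP is taken over at ωB97M-V/def2-TZVP, and eight times out of ten that misses by 1.4 kcal/mol or less; in 105 of the 132 ranked pairs the lower member stays the same; for a single reaction energy the median shift is 5.6 kcal/mol, two times the difference's 0.4 kcal/mol or more; the counts compare one setting with the other and give no verdict on either level. For this pair the rule is off by 2.2 kcal/mol, a miss outside the 1.4 kcal/mol that covers eight pairs in ten; the 3-nitrophenyl member stays the lower member, at B3LYP-D3(BJ)/def2-SVP and at ωB97M-V/def2-TZVP.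

How often such an estimate holds was counted on some computed cases of the class; for further cases it may hold less often.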